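Question: how does the cyanohydrin `C=C(C)CNC(O)C#N` pass its hydroxyl hydrogen and its cyano group to its own alkene, and where on the path does the saddle point lie?

Start with the drawn structures. In the labelled reactant `C[C:7](CN[CH:3]([C:9]#N)[OH:2])=[CH2:8]`, C3 carries four things: the hydroxyl oxygen O2, the cyano carbon C9, a hydrogen, and the amine nitrogen. That nitrogen is linked through a methylene group to C7. C7 bears a methyl group and is doubly bonded to the terminal methylene carbon C8. In the product `C[C:7](CN[CH:3]=[O:2])([C:9]#N)[CH3:8]`, C7 carries the cyano group and two methyl groups, and C3 is the carbon of a formyl group on nitrogen. Two bonds form and two bonds break. C8-H2 forms. C7-C9 forms. O2-H2 breaks. C3-C9 breaks. Alongside these, C3-O2 rises to a double bond and C7-C8 drops to a single bond. The reacting atoms H2, O2, C3, C9, C7 and C8 form a ring of six atoms at the transition state.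

What would one expect from the structures alone? The forecaster reasoned that the cyano carbon has a long way to travel between two carbon centres. It thought the terminal methylene a poor place for a hydrogen to land, and it thought that the tether through nitrogen would pucker the ring. The forecaster expected these costs to be softened by a push from nitrogen toward the forming amide, and its figure for the barrier came from that balance. The forecaster pictured the hydroxyl bond to H2 stretching at the outset, so that its breaking should precede the completion of the new bond from H2 to carbon. The cyano group was expected to finish its swing only afterwards, so that the path would show a hydrogen-transfer stage and then a cyano-migration stage over one saddle. The forecaster judged that a favourable energy balance would be offset by the heavy-atom rearrangement, so the saddle should sit near the middle.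

Now the calculation. Two conventions come in front: what follows is electronic energy at B3LYP-D3(BJ)/def2-SVP in the gas phase wherever nothing else is named, with each barrier counted from the minimum at the reactant end of the path, and the charges are IAO charges and the bond orders are of Wiberg's kind, in the IAO basis.

The place to look is the top of the path, where H2 stands between O2 and C8 and C9 stands between C3 and C7: at 43% of the stretch of the path in which the bonds change the electronic energy at B3LYP-D3(BJ)/def2-SVP in the gas phase is 54.6 kcal/mol above the minimum at the reactant end of the path, with C8-H2 at 1.29 Å (bond order 0.52), C7-C9 at 2.03 Å (0.39), O2-H2 at 1.32 Å (0.35), C3-C9 at 1.75 Å (0.62). The climb to this point is a barrier of 54.6 kcal/mol in electronic energy above the minimum at the reactant end of the path at B3LYP-D3(BJ)/def2-SVP in the gas phase. A single-point energy on the same geometry yields a barrier of 60.8 kcal/mol in electronic energy above the minimum at the reactant end of the path at ωB97M-V/def2-TZVP//B3LYP-D3(BJ)/def2-SVP in the gas phase. On the height of the climb, the blind forecast of 38.0 kcal/mol for the barrier in electronic energy above the minimum at the reactant end of the path at B3LYP-D3(BJ)/def2-SVP in the gas phase lies 16.6 kcal/mol under the calculated value.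

Where does this saddle lie among the bond changes? The blind forecast that the transition state would be central holds: judged by how far the bond changes have come, the transition state is central.

Next, the two bonds to the cyano carbon. Along the path C7-C9 and C3-C9 change together. For the two bonds to H2, the blind forecast that O2-H2 would change before C8-H2 along the path has the numbers leaning in its favour: the bond orders at the saddle put the breaking of O2-H2 ahead, though not by enough on every measure for a firm call. Regarding the number of stages: the forecast that the path would run in two stages does not hold: the path has a single stage.

What remains is the product end, where the thing to inspect is how C9 sits on C7, how the former H2 sits on C8, and what is left of the old contacts to C3 and O2: at 99% of the stretch of the path in which the bonds change the electronic energy at B3LYP-D3(BJ)/def2-SVP in the gas phase is 4.8 kcal/mol below the minimum at the reactant end of the path, with C8-H2 at 1.09 Å (bond order 0.92), C7-C9 at 1.57 Å (0.96), O2-H2 at 1.88 Å (0.03), C3-C9 at 2.25 Å (0.08).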